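`C[C:4](C)=[N+:5](CC#N)[B-:7](F)(F)[CH2:8][CH:3]=[CH2:9]`

Take the ring of six reacting atoms and name it once with me: C4, N5, B7, C8, C3, C9, and back to C4. Here is the reaction as drawn: `C[C:4](C)=[N+:5](CC#N)[B-:7](F)(F)[CH2:8][CH:3]=[CH2:9]>>C[C:4](C)([CH2:9][CH:3]=[CH2:8])[N:5](CC#N)[B:7](F)F`. The step drawn here, read from left to right, is a transfer of the allyl group from boron to the imine carbon within the adduct of an allylborane with an imine, over a ring of six, giving an aminoborane.

What do you have on the left? One molecule, neutral overall, with a formal positive charge on N5 and a formal negative charge on B7. A double bond joins N5 to C4, and C4 carries two methyl groups. N5 also bears a cyanomethyl group, and B7 bears two fluorines. The allyl group hangs on boron by its methylene end C8, and its other end, C9, is the terminal carbon of a double bond to C3.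

And on the right? Again you have one molecule, this time an aminoborane with no formal charges. Which bond is new? C9-C4 forms. Which bond is gone? C8-B7 breaks. What becomes of the allyl group itself? C9-C3 drops to a single bond, and C3-C8 rises to a double bond, which leaves C8 as the terminal carbon of the new double bond. N5-C4 drops to a single bond as well. You can count three bonds at B7 on the right, and C4 now carries four single bonds.

Each reaction energy is the difference between the reactant and the product, each at its lowest located minimum: what the product side has, less what the reactant side has; everything here is at B3LYP-D3(BJ)/def2-SVP in the gas phase, the geometries and harmonic frequencies too; the class is one in which one molecule becomes another. This step's reaction energy: -16.2 kcal/mol in electronic energy, -14.0 kcal/mol with zero-point energy; the correction is +2.2 kcal/mol. Zero-point energy is what vibrations hold even at absolute zero; as many molecules leave as entered, and what changes is how stiff the vibrations are. Taking every class together, over 14,077 computed steps in which one molecule becomes another, none larger than 26 non-hydrogen atoms, the correction has a median of 0.0 kcal/mol, and four in five lie between -0.9 kcal/mol and +1.8 kcal/mol; so a step of no known class is estimated by its electronic reaction energy unchanged, with 1.8 kcal/mol as the margin. Among 42 counted steps of this class the median correction is +1.8 kcal/mol; +1.4 kcal/mol to +2.2 kcal/mol holds four in five; this step's own correction lies at the upper end of that range. On a further step of the class the estimate of the reaction energy with zero-point energy is its electronic reaction energy plus 1.8 kcal/mol, give or take 0.4 kcal/mol, as far as that range reaches from the median; both margins are on the correction between the two kinds of energy, neither on the level's own error. Here the rule by the count of molecules leaves -16.2 kcal/mol as it stands, and the calculation gives -14.0 kcal/mol: a gap of 2.2 kcal/mol, outside that rule's margin of 1.8 kcal/mol. Worked with the class's median, -16.2 kcal/mol plus 1.8 kcal/mol comes to -14.4 kcal/mol, 0.4 kcal/mol from the computed -14.0 kcal/mol, inside the class's margin of 0.4 kcal/mol; here the class's rule comes nearer.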